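`CC[N:5]=[N+:4]=[N-:8].Clc1cccc([C:1]#[N:7])c1`

Five atoms make the ring that I have to watch: N5, N4 and N8 from the azide, C1 and N7 from the cyano group. I write the step down so that I can read it: `CC[N:5]=[N+:4]=[N-:8].Clc1cccc([C:1]#[N:7])c1>>CC[n:5]1[n:4][n:8][n:7][c:1]1-c1cccc(Cl)c1`. As drawn, from left to right, this step is a 1,3-dipolar cycloaddition of an organic azide to a cyano group.

I start on the left. The azide is a chain of three nitrogens. N5 carries the ethyl group. N4 stands in the middle and bears the plus charge. N8 stands at the open end and bears the minus charge. C1 is the carbon of the cyano group, joined to the benzene ring that also holds the chlorine. N7 is the nitrogen of the cyano group, triply bonded to C1 and bonded to nothing else.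

Now the right side. I go round the new ring: N5, N4, N8, N7, C1, and back to N5. The ring on this side has five members, four nitrogens and one carbon. The ethyl group stays on N5. The benzene ring stays on C1. Two bonds form, N5-C1 and N8-N7. So both ends of the azide chain take hold of the cyano group, N5 at C1 and N8 at N7. N5-N4 and N4-N8 stay in the ring, and C1-N7 stays there too.

That is all the drawing gives me. For the rest I need numbers, so I fix my terms. Unless something else is named, barriers are counted from the complex of the two partners and given in electronic energy, in the gas phase, at B3LYP-D3(BJ)/def2-SVP. The charges are IAO charges and the bond orders are of Wiberg's kind, in the IAO basis.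

I take the path as it comes. The path runs in one stage. Where does the transition state lie? The transition state comes at 42% of the stretch of the path in which the bonds change. How high is it? The climb comes out as a barrier of 26.3 kcal/mol above the complex of the two partners, in electronic energy at B3LYP-D3(BJ)/def2-SVP in the gas phase. Beside it stands a barrier of 29.0 kcal/mol above the complex of the two partners, in electronic energy at ωB97M-V/def2-TZVP//B3LYP-D3(BJ)/def2-SVP in the gas phase.

I turn to N5-C1 and N8-N7. At 42% of the stretch of the path in which the bonds change, the electronic energy at B3LYP-D3(BJ)/def2-SVP in the gas phase is 26.3 kcal/mol above the complex of the two partners, with N5-C1 at 1.93 Å (bond order 0.41), N8-N7 at 2.10 Å (0.36). How far have the two forming bonds come at the transition state? The two forming bonds have made 30% of their change in bond order at the transition state, on average: by that measure (under 40% early, over 60% late) it is early; where it lies on the way, in per cent of the stretch, is another measure.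

I move on along the path and look again at N5-C1 and N8-N7. At 97% of the stretch of the path in which the bonds change, the electronic energy at B3LYP-D3(BJ)/def2-SVP in the gas phase is 16.8 kcal/mol below the complex of the two partners, with N5-C1 at 1.41 Å (bond order 1.17), N8-N7 at 1.45 Å (1.19).

At 97% of that stretch the path is not yet at its end: the energy there lies 9.9 kcal/mol above the minimum at the product end of the path. The calculation gives a reaction energy that comes to -26.7 kcal/mol between the minima at the two ends of the path, in electronic energy at B3LYP-D3(BJ)/def2-SVP in the gas phase.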